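Bonds to make and break in `CO[B:7](OC)[CH2:2]/[CH:1]=[CH:4]/Cl.FC(F)[CH:8]=[O:3]>>CO[B:7](OC)[O:3][C@H:8](C(F)F)[C@@H:4](Cl)[CH:1]=[CH2:2]`: C4-C8 and B7-O3 form, and C2-B7 breaks. The step drawn here, read from left to right, is an allylboration of an aldehyde. The boron partner is `CO[B:7]([CH2:2]/[CH:1]=[CH:4]/Cl)OC`. In it, B7 carries two methoxy groups and the methylene carbon C2, C2 is joined to C1, and C1 is double-bonded to C4, which bears a chlorine and a hydrogen. The aldehyde is `[O:3]=[CH:8]C(F)F`. Its carbonyl carbon C8 is double-bonded to O3 and bears a hydrogen and a difluoromethyl group. Beyond the three drawn changes, C4-C1 drops to a single bond, C1-C2 rises to a double bond, and O3-C8 drops to a single bond. At the saddle point the reacting atoms B7, C2, C1, C4, C8 and O3 form a ring of six atoms, in a boat shape. The product is `[CH2:2]=[CH:1][C@H:4](Cl)[C@H:8]([O:3][B:7](OC)OC)C(F)F`. New in it are the terminal double bond between C1 and C2 and the link between C4 and C8. C4 now bears chlorine, hydrogen, C1 and C8, C8 bears O3, and B7 carries three oxygens and no carbon. Counted from the separated molecules: electronic energies, gas phase, geometries from B3LYP-D3(BJ)/def2-SVP throughout. The barrier of this step: 4.9 kcal/mol at B3LYP-D3(BJ)/def2-SVP; 13.0 kcal/mol at B3LYP-D3(BJ)/def2-TZVP; the move, +8.1 kcal/mol. The moves of 56 steps computed alike in its class have the median +6.6 kcal/mol; eight of ten are found in the span from +5.6 kcal/mol to +8.1 kcal/mol: this step lies at the upper edge of that span. The barrier at B3LYP-D3(BJ)/def2-TZVP of a next step computed alike is estimated by its barrier at B3LYP-D3(BJ)/def2-SVP with the class's median added, give or take 1.5 kcal/mol: among the steps counted the allowance covered eight of ten or more. Left as it stands, this step's 4.9 kcal/mol at B3LYP-D3(BJ)/def2-SVP lies 8.1 kcal/mol from its barrier at B3LYP-D3(BJ)/def2-TZVP; the sum with the median is 11.5 kcal/mol, 1.5 kcal/mol the distance left: within the allowance. This step is one of the 56 steps counted.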